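What has to happen in `CCC(=O)[C:1]#[N+:8][S-:2].CC(C)(C)[C:5]#[CH:6]>>CCC(=O)[c:1]1[n:8][s:2][c:5](C(C)(C)C)[cH:6]1`, and how high is the barrier?

Start with the bonds. Two have to be made: C1-C6 and S2-C5. Nothing has to be cut clean through: C1-N8 and C6-C5 are both drawn as triple bonds on the left, and each remains a link between its two atoms on the right, now inside a ring.

Now read the two partners, one at a time. In the nitrile sulfide, C1 carries the propanoyl group and is triply bonded to N8, which bears a formal plus charge. N8 is singly bonded to S2, which bears a formal minus charge. The chain C1, N8, S2 therefore has a carbon at one end and a sulfur at the other, and those two ends are the atoms that take up new partners. The other molecule is an alkyne with a tert-butyl group on C5 and one hydrogen on C6.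

Each end of the chain pairs with one alkyne carbon, and the drawn product says which with which. C1 joins C6, the carbon with the hydrogen, and S2 joins C5, the carbon with the tert-butyl group. Walk round the product: C1, N8, S2, C5, C6, and back to C1. That is a five-membered ring, an isothiazole. The nitrogen-sulfur bond stands on both sides of the arrow, the propanoyl group remains on C1, and the formal charges on N8 and S2 are gone in the neutral product.

No structure was relaxed in a solvent: each number there rests on single points at the gas-phase geometries and is set against the gas phase; energies are electronic, at B3LYP-D3(BJ)/def2-SVP, the barrier counted from the complex of the two partners; 0.5 kcal/mol or less counts as about the same. The calculation finds a barrier of 6.8 kcal/mol in the gas phase for this addition. With the conductor-like model, acetonitrile raises the barrier by 1.5 kcal/mol; toluene raises it by 0.8 kcal/mol. With SMD, acetonitrile raises the barrier by 1.9 kcal/mol; toluene raises it by 0.9 kcal/mol. Which of the two continuum models is used, the conductor-like one or SMD, moves the barrier by no more than 0.5 kcal/mol for either solvent. By charge is meant the IAO charge. The labelled atoms are, as drawn, C1, N8 and S2 of the nitrile sulfide and C5 and C6 of the alkyne; C1-C6 and S2-C5 form at them, and C1-N8 and C6-C5 give up their triple bonds. Signs aside, the labelled atoms bear about as much charge at the transition state as at the reactant end of the path. In every 100 steps computed alike whose labelled atoms bear about as much charge, signs aside, at the transition state, acetonitrile in the conductor-like model lowers the barrier in 48, raises it in 17 and leaves it about the same in 35: this step belongs to the 17 with the higher barrier; in SMD acetonitrile raises this step's barrier.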